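`C=[CH:3][CH2:9]/[C:8](C)=[N:4]/N`

A vinyl group sits on the methylene carbon C9 and a methyl group on the imine carbon C8 in the step `C=[CH:3][CH2:9]/[C:8](C)=[N:4]/N>>C=[CH:3][N:4](N)[C:8](C)=[CH2:9]`. Steps of two public data sets, computed anew, with the same pattern of forming, breaking and order-changing bonds between the same elements make up its class.

What is the reactant? It is a hydrazone. C8 carries the methyl group and the chain through C9, and a double bond joins it to N4. N4 bears an amino group and holds no hydrogen. C9 holds two hydrogens and links C8 to C3, the inner carbon of the vinyl group, which holds one hydrogen and a double bond to a methylene end. The drawing of this molecule shows no ring, and that of the product shows none either.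

Which bonds change? One bond breaks and one forms between the labelled atoms: C9-C3 breaks and C3-N4 forms, so the vinyl group passes as a unit from carbon to nitrogen. C8-N4 drops to a single bond and C9-C8 rises to a double bond.

Which bonds stay? The double bond inside the vinyl group stands in both structures, as does the single nitrogen-nitrogen bond, and C8 keeps its methyl group. No hydrogen changes its place: C9 holds the same two hydrogens on both sides of the arrow.

What is new in the product? N4 now bears the vinyl group beside its amino group, and C8 with its methyl group and C9 make up an isopropenyl group on N4.

What do the reacting atoms form at the saddle point? C3, N4, C8 and C9 form a ring of four atoms there, with C3 between C9 and N4.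

Counted from the minimum at the reactant end of the path: electronic energies, gas phase, geometries from B3LYP-D3(BJ)/def2-SVP throughout. At B3LYP/def2-SVP this step's barrier is 68.8 kcal/mol, at B3LYP-D3(BJ)/def2-SVP 68.4 kcal/mol: a move by -0.4 kcal/mol. Over 282 steps of the class, computed alike, that change has a median of -0.1 kcal/mol; its middle eight tenths run from -0.8 kcal/mol to +0.5 kcal/mol: this step lies inside that span. Between B3LYP/def2-SVP and B3LYP-D3(BJ)/def2-SVP the class's median move is small, -0.1 kcal/mol: on a next step of this class computed alike it is the allowance that counts: 0.7 kcal/mol around the barrier at B3LYP/def2-SVP with the median added, as in eight of ten or more of these steps. This step's own sum, 68.7 kcal/mol, misses its barrier at B3LYP-D3(BJ)/def2-SVP by 0.3 kcal/mol: within the allowance; taken as it is, the barrier at B3LYP/def2-SVP misses that at B3LYP-D3(BJ)/def2-SVP by 0.4 kcal/mol; this step is one of the 282 steps counted.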